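What happens when this open-chain species closes up, and how high is the barrier for it?

Take it slowly, and start from the drawing, with the labels in place: `Fc1cc(F)cc([C:7]#[N+:1][N-:3][C:4](c2ccccc2)=[O:6])c1>>Fc1cc(F)cc(-[c:7]2[o:6][c:4](-c3ccccc3)[n:3][n:1]2)c1`. On the left, C7 carries a phenyl ring with two fluorine atoms, each meta to C7. C7 is triply bonded to N1, and N1 bears the formal plus charge. N1 is joined to N3, which bears the formal minus charge. N3 is bonded to C4, the carbonyl carbon, and C4 carries a plain phenyl ring and the doubly bonded O6. Neither ring lies on the chain itself: each hangs from it as a side group, one on C7 and one on C4. Walk along the chain from C7 and you pass N1, N3 and C4 and arrive at O6, five atoms in all.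

Now look at the right side. O6 is bonded to C7, so the chain has closed on itself. Drawn, the product has a five-membered ring of two carbons, two nitrogens and one oxygen, an oxadiazole, and it bears no formal charges. Both side rings stand as they stood on the left.

Next, ask what has to change to turn the left side into the right. One new bond is needed, and C7-O6 forms between the two ends of the chain. No atom leaves, and no bond breaks. Count the neighbours as well: C7 goes from two to three, and O6 goes from one to two. C4 has three neighbours on both sides, while N1 and N3 have two on both sides. Everything else in the step is a shift of bond order along the chain, and the two formal charges are gone at the end.

So how much energy does this closure take? No structure was relaxed in a solvent: each number there rests on single points at the gas-phase geometries and is set against the gas phase; energies are electronic, at B3LYP-D3(BJ)/def2-SVP, the barrier counted from the minimum at the reactant end of the path; 0.5 kcal/mol or less counts as about the same. The calculation finds a barrier of 6.3 kcal/mol in the gas phase. Acetonitrile raises the barrier by 1.7 kcal/mol in the conductor-like model and raises it by 1.9 kcal/mol in SMD. Toluene raises the barrier by 0.9 kcal/mol in the conductor-like model and raises it by 1.5 kcal/mol in SMD. In the conductor-like model the barrier comes out 0.8 kcal/mol higher in acetonitrile than in toluene. The charges are IAO charges. The labelled atoms are C7, the carbon bearing the difluorophenyl ring, the two chain nitrogens N1 and N3, the carbonyl carbon C4 and its oxygen O6; at them C7-O6 forms, N3-C4 rises to a double bond, C7-N1 drops to a double bond and C4-O6 drops to a single bond. At the transition state the labelled atoms bear about as much charge, signs aside, as at the reactant end of the path. In every 100 steps computed alike whose labelled atoms bear about as much charge, signs aside, at the transition state, acetonitrile in the conductor-like model lowers the barrier in 46, raises it in 18 and leaves it about the same in 36: this step belongs to the 18 with the higher barrier; in SMD acetonitrile raises this step's barrier.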